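Take `CC[C@@:6]1([Cl:7])[N:4]=[N:3]1>>CC[C:6][Cl:7].[N:4]#[N:3]` and ask which bonds have to be made and broken: C6-N4 and C6-N3 break, and N4-N3 rises to a triple bond. The step drawn here, read from left to right, is a loss of dinitrogen from a diazirine to a carbene.

What do you have on the left? The reactant, `CC[C@@:6]1([Cl:7])[N:4]=[N:3]1`, is a three-membered ring of C6, N4 and N3. Read the ring round with me: C6 is joined by a single bond to N4 and by a single bond to N3, and N4 and N3 are joined to each other by a double bond. What sits on C6 outside the ring? Two groups: the chlorine atom Cl7 and an ethyl group. That gives C6 four bonds to four different neighbours. The two nitrogen atoms carry nothing beyond the ring: no hydrogen and no substituent. The two carbons of the ethyl group carry no labels, and none of its bonds is among those that change.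

How many bonds break, then? Two, both at C6 and both inside the ring, so the ring opens and the two nitrogen atoms part from the carbon as one molecule. Does a bond form between atoms that were apart? None does. C6-Cl7 is drawn as a single bond on both sides of the arrow.

What stands on the right? Two molecules: `CC[C:6][Cl:7]`, in which C6 bears just the ethyl group and Cl7, and `[N:4]#[N:3]`, in which N4 and N3 bear just each other, through the new triple bond.

Electronic energies in the gas phase, barriers from the reactant at its lowest located minimum; both levels on geometries from B3LYP-D3(BJ)/def2-SVP. At B3LYP-D3(BJ)/def2-SVP this step's barrier is 34.2 kcal/mol, at ωB97M-V/def2-TZVP 35.0 kcal/mol: a move by +0.8 kcal/mol. The class's own record, 56 steps computed alike: a median move of +1.3 kcal/mol, eight of ten from -0.2 kcal/mol to +2.7 kcal/mol: this step lies inside that span. For a next step of this class computed alike: add the class's median to the barrier at B3LYP-D3(BJ)/def2-SVP and allow for 1.5 kcal/mol: in eight of ten or more of these steps the sum lay that near the barrier at ωB97M-V/def2-TZVP. For this step the sum is 35.5 kcal/mol and the barrier at ωB97M-V/def2-TZVP 35.0 kcal/mol: 0.5 kcal/mol apart, within the allowance; taken as it is, the barrier at B3LYP-D3(BJ)/def2-SVP misses that at ωB97M-V/def2-TZVP by 0.8 kcal/mol; this step is itself among the 56 steps counted.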